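`OC[C@H:4]([CH2:2][CH:7]=[CH2:1])[CH:8]=[CH2:9]>>OC/[CH:4]=[CH:8]\[CH2:9][CH2:1][CH:7]=[CH2:2]`

`c1ccc(O[C@@H:4]([CH2:2][CH:7]=[CH2:1])[CH:8]=[CH2:9])cc1>>c1ccc(O/[CH:4]=[CH:8]\[CH2:9][CH2:1][CH:7]=[CH2:2])cc1`

The two reactions shown share their class: either one, taken from left to right as drawn, is a Cope rearrangement.

In both the hydroxymethyl member and the phenoxy member, the same six carbon atoms carry every change of bonding. On the left-hand side of each reaction stands one molecule, in which these atoms form the chain C1, C7, C2, C4, C8, C9, with double bonds between C1 and C7 and between C8 and C9. C4 is the branching carbon of that molecule: it bears C2, C8, one hydrogen and the varied group. On the right-hand side stands again one molecule, now with the carbon chain C2, C7, C1, C9, C8, C4. The bond C1-C9 is new on this side, and the bond C2-C4 is gone. C7-C2 rises to a double bond, and so does C4-C8. C1-C7 drops to a single bond, and so does C8-C9. The hydroxymethyl member carries a hydroxymethyl group, bound to C4 through its carbon; the phenoxy member carries a phenoxy group, bound to C4 through its oxygen. On both sides of each reaction this group sits directly on C4, an atom whose bonds change.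

Either member's reaction energy is a difference between the reactant and the product, each at its lowest located minimum: right-hand side less left-hand side; reaction energies are ranked with their signs, the more negative being the lower, and not ranked at 1.0 kcal/mol or less apart; the reaction energies compared are electronic ones, from the single level B3LYP-D3(BJ)/def2-SVP; the structures of reactants and products were optimised once, in the gas phase, and both media use them.

The reaction energies in the gas phase are -1.6 kcal/mol (the hydroxymethyl member) and -3.9 kcal/mol (the phenoxy member), so that the phenoxy member lies 2.3 kcal/mol lower.

In a conductor-like polarizable continuum model of toluene the hydroxymethyl member shows a reaction energy of -1.6 kcal/mol, the phenoxy member one of -3.5 kcal/mol: the phenoxy member is lower in reaction energy by 1.9 kcal/mol.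

The difference, the phenoxy member's reaction energy less the hydroxymethyl member's, is what a formal exchange would cost or give: the phenoxy member's reaction forwards together with the hydroxymethyl member's backwards.

The shifts from the gas phase to the conductor-like model of toluene are 0.0 kcal/mol (the hydroxymethyl member) and +0.4 kcal/mol (the phenoxy member); with its sign, the difference is -2.3 kcal/mol before and -1.9 kcal/mol after the change, 0.4 kcal/mol apart.

In this class, where 218 pairs of 172 reactions are counted, a reaction energy shifts by 0.1 kcal/mol in the median, a difference by 0.2 kcal/mol (sizes only); eight in ten differences change by 0.4 kcal/mol at most; a lower member can be named in the gas phase in 157 pairs: in the conductor-like model of toluene the same member is lower in 153, the other in none, and the call is too close in 4; that count includes this pair.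

In the case of one more pair from this class, estimate the difference in the conductor-like model of toluene by the one in the gas phase; eight times out of ten the two lie within 0.4 kcal/mol; of the 157 ranked pairs the ranking survives in 153; single reaction energies are shifted no more than differences in this class: 0.1 kcal/mol against 0.2 kcal/mol in the median; agreement between the two settings is counted; the accuracy of the continuum model is a separate matter.

This pair: a change of 0.4 kcal/mol in the difference, within the 0.4 kcal/mol that covers eight pairs in ten; the phenoxy member stays the lower member, in the gas phase and in the conductor-like model of toluene.

How often such an estimate holds was counted on some computed cases of the class; for further cases it may hold less often.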